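`CC(C)C[C@@:1]1(C)[CH:5]=[CH:6][CH2:3]1>>CC(C)C/[C:1](C)=[CH:5]/[CH:6]=[CH2:3]`

`CC(C)(C)O[C@:1]1(C)[CH:5]=[CH:6][CH2:3]1>>CC(C)(C)O/[C:1](C)=[CH:5]/[CH:6]=[CH2:3]`

One class holds both reactions shown: taken from left to right as drawn, either one is an electrocyclic ring opening of a cyclobutene.

Both reactions have the same four carbon atoms at their centre, C1, C5, C6 and C3, and C1 carries a methyl group on each side. The left-hand side of the isobutyl member and that of the tert-butoxy member each hold a four-membered carbon ring with one double bond. Around this ring the atoms run C1, C5, C6, C3 and back to C1. C5 and C6 share the double bond, C3 is the ring's methylene carbon, and C1 bears the methyl group and the group that varies. The right-hand side of each member is an open-chain diene whose carbon sequence is C1, C5, C6, C3, with C3 as a methylene end. In both members, C1-C3 breaks and the ring is gone. C1-C5 rises to a double bond, C6-C3 rises to a double bond, and C5-C6 drops to a single bond. One group separates the members: an isobutyl group, bound to C1 through its methylene carbon, in the isobutyl member, and a tert-butoxy group, bound to C1 through its oxygen, in the tert-butoxy member. On the left-hand side this group stands on C1, the ring atom that loses C1-C3. On the right-hand side it stands on C1 again, now a carbon of the C1-C5 double bond at one end of the diene.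

The structures of reactants and products were optimised once, at B3LYP-D3(BJ)/def2-SVP, and both levels use them; right-hand side less left-hand side, taken between the reactant and the product, each at its lowest located minimum: that is either member's reaction energy; reaction energies are ranked with their signs, the more negative being the lower, and not ranked at 1.0 kcal/mol or less apart; only the level changes; the reaction energies stay electronic and in the gas phase.

Taken at B3LYP-D3(BJ)/def2-SVP, the reaction energy is -15.1 kcal/mol in the isobutyl member's case and -17.7 kcal/mol in the tert-butoxy member's: a difference of 2.6 kcal/mol, and the tert-butoxy member lies lower.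

At ωB97M-V/def2-TZVP the isobutyl member shows a reaction energy of -11.0 kcal/mol, the tert-butoxy member one of -12.8 kcal/mol; the difference comes to 1.8 kcal/mol, and the lower value belongs to the tert-butoxy member.

The tert-butoxy member's reaction energy less the isobutyl member's equals the energy of an exchange on paper, in which the tert-butoxy member's reaction runs forwards and the isobutyl member's backwards.

The isobutyl member's reaction energy shifts by +4.1 kcal/mol between B3LYP-D3(BJ)/def2-SVP and ωB97M-V/def2-TZVP; the tert-butoxy member's shifts by +4.9 kcal/mol; with its sign, the difference is -2.6 kcal/mol before and -1.8 kcal/mol after the change, 0.8 kcal/mol apart.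

The count for this class covers 177 pairs built from 120 reactions: one reaction energy shifts by 3.1 kcal/mol and a pair's difference by 0.7 kcal/mol (median sizes); in eight pairs out of ten the difference changes by 1.6 kcal/mol at most; ranking is possible at B3LYP-D3(BJ)/def2-SVP for 114 pairs: at ωB97M-V/def2-TZVP the ranking comes out the same in 95, opposite in none, too close to call in 19; this pair was itself counted.

For a pair of the class that was not counted, the difference at B3LYP-D3(BJ)/def2-SVP is kept as the estimate at ωB97M-V/def2-TZVP, with 1.6 kcal/mol either way covering eight cases out of ten; the ranking is kept in 95 of 114 ranked pairs; one reaction energy alone shifts by 3.1 kcal/mol in the median, at least double the 0.7 kcal/mol of a difference; what is measured is the change of level, not the error of either level.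

Carried over unchanged, this pair's difference would be off by 0.8 kcal/mol, within the 1.6 kcal/mol allowed; the tert-butoxy member stays the lower member, at B3LYP-D3(BJ)/def2-SVP and at ωB97M-V/def2-TZVP.

How often such an estimate holds was counted on some computed cases of the class; for further cases it may hold less often.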